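Question: along what path, and over what barrier, does the step `C/[CH:7]=[CH:4]/[CH:2]=[CH:8]/COC/[CH:6]=[CH:9]/F>>C[C@@H:7]1[CH:4]=[CH:2][C@@H:8]2COC[C@@H:6]2[C@H:9]1F` run?

A methyl group sits on C7 and a fluorine atom on C9. C8 and C6 each carry a methylene group, and these two methylene groups share one oxygen atom, which ties C8 to C6 through an ether link. C7-C4, C2-C8 and C6-C9 are drawn as double bonds, with C4-C2 drawn single. Two bonds form, C7-C9 and C8-C6. C4-C2 rises to a double bond, and C7-C4, C2-C8 and C6-C9 each drop to a single bond. The product as drawn holds a six-membered carbon ring fused to a five-membered ring that contains the oxygen atom. The ring fusion at the saddle point is cis.

As drawn, from left to right, this step is an intramolecular Diels-Alder reaction.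

The forecaster reasoned that the fluorine atom would leave the alkene essentially unactivated, and it expected a barrier in the range typical of such a partner. The forecaster reasoned that the short ether link would pull C8 and C6 toward each other, so C8-C6 should change before C7-C9. It expected C7-C9 to form later because both of its carbons bear a substituent. The transition state should be central, with both new bonds partly made. The bonds should change in one stage through a single saddle point, with no intermediate.

As a convention, unless something else is named, an energy here is an electronic energy at B3LYP-D3(BJ)/def2-SVP in the gas phase and a barrier is counted from the minimum at the reactant end of the path. By bond order is meant the Wiberg bond order in the IAO basis.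

The two bonds to watch along the path are C7-C9 and C8-C6. At 3% of the stretch of the path in which the bonds change, the electronic energy at B3LYP-D3(BJ)/def2-SVP in the gas phase is 10.0 kcal/mol above the minimum at the reactant end of the path, with C7-C9 at 2.67 Å (bond order 0.06), C8-C6 at 2.61 Å (0.06).

Where does the transition state lie? The transition state lies at 44% of the stretch of the path in which the bonds change. The blind forecast that the transition state would be central does not hold: at the transition state the two forming bonds stand, on average, at 36% of their change in bond order; under 40% counts as early and over 60% as late, so it is early; the per cent of the stretch measures something else, the place on the way.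

How high is the saddle point? The calculation gives a barrier of 25.9 kcal/mol above the minimum at the reactant end of the path, in electronic energy at ωB97M-V/def2-TZVP//B3LYP-D3(BJ)/def2-SVP in the gas phase. Beside it stands a barrier of 20.7 kcal/mol above the minimum at the reactant end of the path, in electronic energy at B3LYP-D3(BJ)/def2-SVP in the gas phase. The blind forecast of 26.0 kcal/mol for the barrier in electronic energy above the minimum at the reactant end of the path at B3LYP-D3(BJ)/def2-SVP in the gas phase proved 5.3 kcal/mol too high.

Do the two forming bonds change one after the other? The blind forecast that C8-C6 would change before C7-C9 along the path does not hold: along the path C8-C6 and C7-C9 change together. C7-C9 is half changed at 54% of the stretch of the path in which the bonds change, and C8-C6 is half changed at 53% of that stretch. For the shape of the path, the blind forecast that the path would run in one stage holds: along the path the bonds change in one stage.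

C7-C9 and C8-C6 are again the bonds to read. At 98% of the stretch of the path in which the bonds change, the electronic energy at B3LYP-D3(BJ)/def2-SVP in the gas phase is 23.1 kcal/mol below the minimum at the reactant end of the path, with C7-C9 at 1.67 Å (bond order 0.92), C8-C6 at 1.69 Å (0.92). The point at 98% of that stretch is not the path's end: its energy stands 17.1 kcal/mol above the minimum at the product end of the path. The step has a reaction energy of -40.2 kcal/mol between the minima at the two ends of the path, in electronic energy at B3LYP-D3(BJ)/def2-SVP in the gas phase.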